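Here is the reaction as drawn, `C[C:8](O)=[O:6].C1C[CH2:1][CH2:7][NH:3]1>>C[C:8](O)([OH:6])[CH2:1]CC[N:3]=[CH2:7]`, and you start with the groups on its reacting atoms: C8 carries a methyl group, a hydroxyl group and a double bond to O6, and N3 carries H3 and sits between two ring carbons. In this step, as in every member of its class, a carbon-carbon bond forms, a hydrogen-oxygen bond forms, a carbon-carbon bond breaks, a hydrogen-nitrogen bond breaks, a carbon-nitrogen single bond becomes a double bond and a carbon-oxygen double bond becomes a single bond; the members are steps that start from two molecules, all from a public data set and recomputed here. Membership goes by the changing bonds and by which of them share an atom, not by what else the molecules bear; the largest member has 10 non-hydrogen atoms. What are the two molecules? The left one is acetic acid, and the right one is pyrrolidine, a saturated ring of five atoms: N3, C7, C1 and two further methylene carbons. C7 is a methylene carbon bonded to N3, and C1 is the methylene carbon next to it in the ring. Which bonds change at the carbons? C8-C1 forms, joining the acid carbon to the ring carbon C1, and C1-C7 breaks, which opens the ring. Where does H3 end up? N3-H3 breaks and O6-H3 forms. C7-N3 rises to a double bond, and C8-O6 drops to a single bond. At the saddle point, C8, O6, H3, N3, C7 and C1 form a ring of six atoms. What is new in the product? It is an open chain in which C8 bears two hydroxyl groups, the methyl group and C1, and C7 is a methylene end double-bonded to N3. Gas phase, electronic energies, barriers from the separated molecules; the geometries come from B3LYP-D3(BJ)/def2-SVP. The barrier of this step: 76.6 kcal/mol at B3LYP/def2-SVP; 68.3 kcal/mol at B3LYP-D3(BJ)/def2-SVP; the move, -8.3 kcal/mol. That move has a median of -7.1 kcal/mol in its class (98 steps computed alike) and runs from -8.4 kcal/mol to -5.4 kcal/mol in eight of ten: this step lies inside that span. For a next step computed alike expect the barrier at B3LYP-D3(BJ)/def2-SVP within 1.7 kcal/mol of its barrier at B3LYP/def2-SVP plus the class's median: the sum lay that near in eight of ten or more of the steps counted. Left as it stands, this step's 76.6 kcal/mol at B3LYP/def2-SVP lies 8.3 kcal/mol from its barrier at B3LYP-D3(BJ)/def2-SVP; with the median added the sum reads 69.5 kcal/mol and misses by 1.2 kcal/mol: within the allowance. The 98 steps counted include this step.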